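`CO/[CH:7]=[CH:5]/[CH:4]=[CH:9]/C.N#C[CH:1]=[CH2:3]>>CO[C@@H:7]1[CH:5]=[CH:4][C@H:9](C)[CH2:3][C@@H:1]1C#N`

`C/[CH:9]=[CH:4]/[CH:5]=[CH:7]/CO.N#C[CH:1]=[CH2:3]>>C[C@H:9]1[CH:4]=[CH:5][C@@H:7](CO)[C@@H:1](C#N)[CH2:3]1`

The pair shown is made of two reactions of a single class: from left to right as drawn, a Diels-Alder reaction each time.

The single change between the methoxy member and the hydroxymethyl member is the group on C7: a methoxy group with its oxygen bonded to C7 in the methoxy member, and a hydroxymethyl group with a methylene carbon between C7 and its oxygen in the hydroxymethyl member. The left-hand side of each member holds two molecules. One is a diene with the double bonds C5-C7 and C9-C4, a methyl group on C9 and the changed group on C7. The other is an alkene with the double bond C3-C1 and a cyano group on C1. The right-hand side of each member is one molecule with a six-membered carbon ring, running C7, C5, C4, C9, C3, C1. Two bonds form in both members: C9-C3 and C7-C1. C5-C7, C9-C4 and C3-C1 each drops to a single bond, and C4-C5 rises to a double bond. On the left-hand side the changed group stands on C7, a terminal carbon of the diene. On the right-hand side it stands on C7 as a ring carbon, and C7 is bonded to C1, the atom with the cyano group.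

Right-hand side less left-hand side, taken between the separate, relaxed molecules of the two sides: that is either member's reaction energy; two reaction energies within 1.0 kcal/mol of each other are too close to call; otherwise the more negative one is named as the lower; the same structures, those optimised at B3LYP-D3(BJ)/def2-SVP, are used at both levels; gas phase and electronic energy are common to the four reaction energies.

The reaction energies at M06-2X/def2-TZVP are -38.4 kcal/mol (the methoxy member) and -44.1 kcal/mol (the hydroxymethyl member); the hydroxymethyl member's reaction energy is the lower of the two, by 5.7 kcal/mol.

For the reaction energy at ωB97M-V/def2-TZVP the calculation returns -41.4 kcal/mol for the methoxy member and -46.4 kcal/mol for the hydroxymethyl member: the hydroxymethyl member is lower in reaction energy by 5.0 kcal/mol.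

On paper, the hydroxymethyl member's reaction forwards and the methoxy member's backwards add up to an exchange, whose energy is the hydroxymethyl member's reaction energy less the methoxy member's.

The methoxy member's reaction energy shifts by -3.0 kcal/mol between M06-2X/def2-TZVP and ωB97M-V/def2-TZVP; the hydroxymethyl member's shifts by -2.3 kcal/mol; the difference was -5.7 kcal/mol and becomes -5.0 kcal/mol: a change of 0.7 kcal/mol.

For this class the count runs over 3,579 pairs, which draw on 3,823 reactions: signs aside, the median is 2.6 kcal/mol for a reaction energy's shift and 0.2 kcal/mol for a difference's change, and 0.4 kcal/mol bounds the change in eight pairs out of ten; of 2,149 pairs with a lower member at M06-2X/def2-TZVP, that member is still the lower at ωB97M-V/def2-TZVP in 2,058, the other one in none, and the call is too close in 91; that count includes this pair.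

Looking ahead to the next pair of this class, the difference at ωB97M-V/def2-TZVP can be put equal to the one at M06-2X/def2-TZVP, a rule that is off by 0.4 kcal/mol or less eight times out of ten; the ranking is kept in 2,058 of 2,149 ranked pairs; single reaction energies are shifted at least twice as much, 2.6 kcal/mol against 0.2 kcal/mol in the median; the 0.4 kcal/mol reflects how the differences scatter, not how accurate either level is.

For this pair the rule is off by 0.7 kcal/mol, a miss outside the 0.4 kcal/mol that covers eight pairs in ten; at M06-2X/def2-TZVP as at ωB97M-V/def2-TZVP, the lower reaction energy belongs to the hydroxymethyl member.

How often such an estimate holds was counted on some computed cases of the class; for further cases it may hold less often.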